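Question: which bonds change when a ketene bearing bromine combines with an aldehyde bearing a fluoromethyl group, and how high is the barrier of this step?

In the ketene `O=[C:6]=[CH:9]Br`, C9 carries one bromine and one hydrogen and is doubly bonded to C6, and C6 carries a terminal oxygen through a second double bond. In the aldehyde `FC[CH:1]=[O:5]`, C1 carries one hydrogen and the fluoromethyl group and is doubly bonded to O5. The fluorine stands on the methylene carbon next to C1, one bond away from the reacting carbon. Drawn as one equation, the reaction is `O=[C:6]=[CH:9]Br.FC[CH:1]=[O:5]>>O=[C:6]1[C@H:9](Br)[C@H:1](CF)[O:5]1`.

Each reactant has one double bond at the atoms that react: C9-C6 in the ketene and C1-O5 in the aldehyde. Two bonds form. C9-C1 joins the bromine-bearing carbon to the aldehyde carbon, and C6-O5 joins the central ketene carbon to the aldehyde oxygen. C9-C6 drops to a single bond, and C1-O5 drops to a single bond, so no bond breaks as drawn. The terminal oxygen on C6 stays doubly bonded and becomes the carbonyl oxygen of the product.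

The drawn product `O=[C:6]1[C@H:9](Br)[C@H:1](CF)[O:5]1` has a four-membered ring of three carbons and one oxygen. Round the ring the atoms run C6, C9, C1, O5 and back to C6. C6 now carries two oxygens, the terminal one and O5, and this is the ester linkage of a lactone. Bromine stands on C9 and the fluoromethyl group on C1, on neighbouring ring carbons, and both of these carbons are stereocentres in the drawn product.

Each number in a solvent rests on single points at the gas-phase geometries, in electronic energy at B3LYP-D3(BJ)/def2-SVP, and is set against the gas phase; the barrier is counted from the complex of the two partners; up to 0.5 kcal/mol counts as about the same.

The calculation gives a barrier of 22.4 kcal/mol in the gas phase.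

The conductor-like model lowers the barrier by 1.2 kcal/mol in acetonitrile and lowers it by 0.6 kcal/mol in toluene.

SMD lowers the barrier by 2.2 kcal/mol in acetonitrile and lowers it by 1.3 kcal/mol in toluene.

The two continuum models part most for acetonitrile: SMD gives a barrier 1.0 kcal/mol lower than the conductor-like model.

Charges are IAO charges.

The labelled atoms are C6, the central ketene carbon; C9, the carbon bearing bromine; C1, the aldehyde carbon; and O5, the aldehyde oxygen: C9-C1 and C6-O5 form, while C9-C6 and C1-O5 drop to single bonds.

At the transition state the labelled atoms bear about as much charge, signs aside, as at the reactant end of the path.

Of every 100 steps computed alike whose labelled atoms bear about as much charge, signs aside, at the transition state, acetonitrile in the conductor-like model lowers the barrier in 51, leaves it about the same in 33 and raises it in 16: this step is one of the 51 with the lower barrier; in SMD acetonitrile lowers this step's barrier.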